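In `CC[C:3](=[O:7])/[C:5](C)=[C:9](/C)[O:8][SiH:4](C)C>>CC/[C:3]([O:7][SiH:4](C)C)=[C:5](\C)[C:9](C)=[O:8]`, the bond that has to be made is O7-Si4 and the bond that has to be broken is O8-Si4. As drawn, from left to right, this step is a 1,5-shift of a silyl group between the two oxygens of a silyl enol ether of a 1,3-dicarbonyl compound. The reactant carries a ketone at C3, with O7 as its carbonyl oxygen and an ethyl group on C3. C5 bears a methyl group and is joined to C3 by a single bond and to C9 by a double bond. C9 bears a methyl group and O8, and O8 is the link to silicon. Si4 bears one hydrogen and two methyl groups, and all three stay on it through the step as drawn. Three carbons, C3, C5 and C9, separate O7 from O8, and across the C5-C9 double bond C3 and O8 stand cis. Beside the two bonds at silicon, four bonds of the chain change as drawn. C3-C5 rises to a double bond and C5-C9 drops to a single bond. O7-C3 drops to a single bond and C9-O8 rises to a double bond. The product, `CC/[C:3]([O:7][SiH:4](C)C)=[C:5](\C)[C:9](C)=[O:8]`, is again a silyl enol ether, now with silicon on O7 and its ketone at C9, and across the new C3-C5 double bond O7 and C9 stand cis. The ethyl group on C3 and the methyl group on C9 make the two ends of the chain different, so reactant and product are two distinct isomers. Barriers from the reactant at its lowest located minimum, in electronic energy, in the gas phase, on geometries optimised at B3LYP-D3(BJ)/def2-SVP. From B3LYP-D3(BJ)/def2-SVP to ωB97M-V/def2-TZVP this step's barrier goes from 5.4 kcal/mol to 5.7 kcal/mol: by +0.3 kcal/mol. For that change the class's median is +0.1 kcal/mol over 49 steps computed alike; eight of ten lie between -0.5 kcal/mol and +0.5 kcal/mol; this step lies inside that span. The class's median move, +0.1 kcal/mol, is small: what counts on a next step of this class computed alike is the allowance: the barrier at B3LYP-D3(BJ)/def2-SVP with the median added came within 0.6 kcal/mol of the barrier at ωB97M-V/def2-TZVP in eight of ten or more of these steps. Tried on this step: 5.5 kcal/mol expected, 5.7 kcal/mol found at ωB97M-V/def2-TZVP: off by 0.2 kcal/mol, inside the allowance.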